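Two reactions, as drawn: `c1coc([C@@H:8]2[CH:6]=[CH:4][S:9]2)n1>>c1coc(/[CH:8]=[CH:6]/[CH:4]=[S:9])n1` and `Fc1ccc([C@H:8]2[CH:6]=[CH:4][S:9]2)cc1>>Fc1ccc(/[CH:8]=[CH:6]/[CH:4]=[S:9])cc1`.

The pair shown is made of two reactions of a single class: from left to right as drawn, a four-electron ring opening of a 2H-thiete each time.

Same core in both the oxazol-2-yl member and the 4-fluorophenyl member: the reacting atoms are S9, C4, C6 and C8, and they change in the same way. Left-hand side, each time: a four-membered ring holding one sulfur atom and one carbon-carbon double bond. Going round that ring: S9 is bonded to C4, C4 is double-bonded to C6, C6 is bonded to C8, and C8 closes back onto S9. Right-hand side, each time: that ring is gone, and the four atoms form an open chain with sulfur at one end. The bond changes, once for both members: S9-C8 breaks. S9-C4 rises to a double bond. C6-C8 rises to a double bond. C4-C6 drops to a single bond. No new pair of atoms gets bonded.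

The one changed group is the one on C8: oxazol-2-yl in the oxazol-2-yl member, 4-fluorophenyl in the 4-fluorophenyl member. It sits directly on C8 on both sides, so right on an atom whose bonds change. On the left, C8 is a ring atom bonded to S9; on the right, it is the chain end opposite sulfur. The oxazol-2-yl group is attached through the carbon between its ring oxygen and ring nitrogen. In the 4-fluorophenyl group, the fluorine stands opposite the attached ring carbon.

Either member's reaction energy is a difference between the reactant and the product, each at its lowest located minimum: right-hand side less left-hand side; reaction energies are ranked with their signs, the more negative being the lower, and not ranked at 1.0 kcal/mol or less apart; the same structures, those optimised at B3LYP-D3(BJ)/def2-SVP, are used at both levels; what is compared throughout is the electronic reaction energy in the gas phase.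

At B3LYP-D3(BJ)/def2-SVP the oxazol-2-yl member shows a reaction energy of -16.0 kcal/mol, the 4-fluorophenyl member one of -14.7 kcal/mol; the oxazol-2-yl member's reaction energy is the lower of the two, by 1.3 kcal/mol.

The oxazol-2-yl member has a reaction energy of -15.8 kcal/mol at B3LYP-D3(BJ)/def2-TZVP, the 4-fluorophenyl member one of -14.5 kcal/mol; the two differ by 1.3 kcal/mol, with the oxazol-2-yl member the lower.

The difference, the 4-fluorophenyl member's reaction energy less the oxazol-2-yl member's, is itself a reaction energy: that of a formal exchange, the 4-fluorophenyl member's reaction run forwards and the oxazol-2-yl member's run backwards.

As the level changes, the oxazol-2-yl member's reaction energy shifts by +0.2 kcal/mol, the 4-fluorophenyl member's by +0.2 kcal/mol: the difference stays at +1.3 kcal/mol, the same to the tenth.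

The count for this class covers 54 pairs built from 45 reactions: 0.5 kcal/mol is the median size of a difference's change, 0.4 kcal/mol that of a reaction energy's shift; in eight pairs out of ten the change is 1.2 kcal/mol or less; for the 40 pairs that can be ranked at B3LYP-D3(BJ)/def2-SVP, the ranking at B3LYP-D3(BJ)/def2-TZVP is the same in 38, reversed in none and too close to call in 2; that count includes this pair.

In the case of one more pair from this class, estimate the difference at B3LYP-D3(BJ)/def2-TZVP by the one at B3LYP-D3(BJ)/def2-SVP; eight times out of ten the two lie within 1.2 kcal/mol; the lower member stays the lower in 38 of 40 pairs that can be ranked; for a single reaction energy the median shift, 0.4 kcal/mol, is not above the 0.5 kcal/mol by which a difference changes; the 1.2 kcal/mol reflects how the differences scatter, not how accurate either level is.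

The rule holds exactly here: the difference is the same to the tenth at both settings; the oxazol-2-yl member stays the lower member, at B3LYP-D3(BJ)/def2-SVP and at B3LYP-D3(BJ)/def2-TZVP.

How often such an estimate holds was counted on some computed cases of the class; for further cases it may hold less often.

On the same geometries the more reliable ωB97M-V/def2-TZVP gives reaction energies of -7.7 kcal/mol for the oxazol-2-yl member and -7.1 kcal/mol for the 4-fluorophenyl member.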